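Start with what sits on the reacting atoms in this reaction: `FC(F)c1ccc([C:4]#[N+:3][S-:9])cc1.Br[C:1]#[CH:6]>>FC(F)c1ccc(-[c:4]2[n:3][s:9][c:1](Br)[cH:6]2)cc1`. The step drawn here, read from left to right, is a 1,3-dipolar cycloaddition of a nitrile sulfide to an alkyne.

What do you see on the left? One partner holds a chain of three reacting atoms: C4, N3 and S9. C4 carries a benzene ring, and that ring has a difluoromethyl group para to C4. Next to C4 stands N3, drawn with a positive formal charge, and at the end of the chain stands S9, drawn with a negative formal charge and bearing nothing else. The drawing puts a triple bond between C4 and N3. The other partner is the small one, with two carbons joined by a triple bond: C1 bears bromine and C6 bears hydrogen.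

Which atoms meet? Read the labels across the arrow. C4, the carbon with the benzene ring, is joined to C6, the carbon with the hydrogen, so C4-C6 is a new bond. S9 is joined to C1, the carbon with the bromine, so S9-C1 is a new bond as well. That makes two bonds that form, and you will find none that breaks: every atom of both partners is still there on the right. And the two triple bonds? C4-N3 and C6-C1 are each drawn as a triple bond on the left and as a ring bond on the right. The nitrogen-sulfur bond stands on both sides of the arrow.

What is new in the product? It has a five-membered ring of three carbons, one nitrogen and one sulfur. In that ring C4 bears the benzene ring, C1 bears the bromine and C6 keeps its hydrogen, while the formal charges on N3 and S9 are gone.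

Both barriers count from the separated molecules, at B3LYP-D3(BJ)/def2-SVP, with geometries and harmonic frequencies of that level, as ideal gases at 298.15 K and 1 atm each; in this class two molecules meet at the saddle point. From electronic to Gibbs free energy a barrier adds three changes: zero-point energy, thermal enthalpy, and entropy times minus the temperature. In electronic energy 8.6 kcal/mol, in free energy 18.4 kcal/mol: this reaction's correction comes to +9.8 kcal/mol. Two molecules become one unit at the saddle point, so free motion turns into vibration: the entropy term alone comes to +9.8 kcal/mol. 337 reactions of the class are counted: their median correction is +12.0 kcal/mol, and four of five run from +10.6 kcal/mol to +13.8 kcal/mol; here it lies under that range. What to try on a further reaction of the class: add 12.0 kcal/mol, allow a margin of 1.8 kcal/mol; at least four cases in five stayed inside that. Here: 8.6 kcal/mol plus 12.0 kcal/mol makes 20.6 kcal/mol, against 18.4 kcal/mol computed: 2.2 kcal/mol apart, outside the margin.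

How often such an estimate holds was counted on some computed cases of the class; for further cases it may hold less often.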